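Bonds to track in `C[Si](C)(C)C[C@@H:8]1[CH2:4][C:9](=O)[CH2:5]1>>C[Si](C)(C)C[CH:8]=[CH2:5].O=[C:9]=[CH2:4]`: C4-C8 and C5-C9, and both break. As drawn, from left to right, this step is a [2+2] cycloreversion of a cyclobutanone to a ketene and an alkene. The reactant is a cyclobutanone: a four-membered ring of carbons, one of them a ketone carbonyl, with a single substituent, a trimethylsilylmethyl group. Reading the labels: C9 is the carbonyl carbon, bonded to the oxygen and to the methylene carbons C4 and C5, and C8 closes the ring between C4 and C5. C8 carries one hydrogen and the methylene that links it to silicon, and it is drawn with a stereo mark only because the labels tell C4 from C5; it is not a stereocentre. C4 and C5 carry two hydrogens each. On the product side no pair of atoms is newly bonded, and the ring has come apart into two molecules. C4-C9 rises to a double bond, which gives the ketene: C4 is its methylene end, and C9 is double-bonded to oxygen as well. C8-C5 rises to a double bond, which gives the alkene: C5 is its methylene end, and C8 holds one hydrogen and the trimethylsilylmethyl group. The stereo mark at C8 is gone in the drawing of the product. Each reaction energy is taken between the separate, relaxed molecules of the two sides; the comparison is of electronic energies in the gas phase; the two levels differ in how the energy is computed, not in the structures: the geometries are those of B3LYP-D3(BJ)/def2-SVP. At B3LYP-D3(BJ)/def2-SVP this step's reaction energy is 25.4 kcal/mol; at B3LYP-D3(BJ)/def2-TZVP it is 18.8 kcal/mol, a shift of -6.6 kcal/mol. Over 53 counted steps of this class, the shift has its median at -6.6 kcal/mol; -7.3 kcal/mol to -6.1 kcal/mol holds eight of ten; among those counted, this step lies inside that span. Given a further step of the class, the class's rule gives that step's reaction energy at B3LYP-D3(BJ)/def2-TZVP as the one at B3LYP-D3(BJ)/def2-SVP less 6.6 kcal/mol, with a margin of 0.7 kcal/mol, that span's farthest reach from its median; the margin is on the shift between the two levels alone, not on how accurate either level is. On this step 25.4 kcal/mol less 6.6 kcal/mol gives 18.8 kcal/mol, which is the value computed at B3LYP-D3(BJ)/def2-TZVP to the tenth.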